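`[cH:10]1[cH:3][cH:11][n:2][n:4][cH:6]1.C/[CH:5]=[CH:8]/C>>C[C@H:5]1[C@@H:11]2[CH:3]=[CH:10][C@@H:6]([N:4]=[N:2]2)[C@@H:8]1C`

`[cH:10]1[cH:3][cH:11][n:2][n:4][cH:6]1.COB(OC)/[CH:8]=[CH:5]/C>>COB(OC)[C@H:8]1[C@H:6]2[CH:10]=[CH:3][C@H:11]([N:2]=[N:4]2)[C@@H:5]1C`

One class holds both reactions shown: taken from left to right as drawn, either one is a Diels-Alder reaction of an azine with an alkene or allene.

The methyl member and the dimethoxyboryl member start from the same ring, six atoms with two nitrogens side by side, and in both the alkene partner carries a methyl group on C5. The left-hand side of each reaction is these two separate molecules, the ring and the alkene; the right-hand side is one bridged molecule. Two bonds form, the same pair in both members: C11-C5 and C6-C8. They tie the two alkene carbons to the two ring carbons that flank the nitrogens. No connection between atoms is gone on the right-hand side, but the bonds among the atoms are redrawn. C5-C8 drops to a single bond. C11-N2, N4-C6, C3-C11 and C10-C6 drop to single bonds. N2-N4 and C10-C3 rise to double bonds. On the right, C11 and C6 are linked three ways: through C5 and C8, through N2 and N4, and through C3 and C10. The one change between the members is the group on C8: a methyl group in the methyl member, a dimethoxyboryl group, bound through boron, in the dimethoxyboryl member. That group sits directly on an atom whose bonds change: on the left on one end of the C5-C8 double bond, on the right on a carbon of the new bond C6-C8.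

Lower means more negative or less positive, and a lower member is named only where the two differ by more than 1.0 kcal/mol; neither the kind of energy nor the level changes: each number is an electronic reaction energy at B3LYP-D3(BJ)/def2-SVP; for both members the reaction energy is taken between the separate, relaxed molecules of the two sides, right-hand side less left-hand side; the four numbers rest on the structures optimised in the gas phase.

The methyl member has a reaction energy of -7.6 kcal/mol in the gas phase, the dimethoxyboryl member one of -5.1 kcal/mol, so that the methyl member lies 2.5 kcal/mol lower.

In a conductor-like polarizable continuum model of toluene, -6.0 kcal/mol is computed as the reaction energy of the methyl member, -3.6 kcal/mol as that of the dimethoxyboryl member; the methyl member's reaction energy is the lower of the two, by 2.4 kcal/mol.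

On paper, the dimethoxyboryl member's reaction forwards and the methyl member's backwards add up to an exchange, whose energy is the dimethoxyboryl member's reaction energy less the methyl member's.

Putting the conductor-like model of toluene in place of the gas phase shifts the methyl member's reaction energy by +1.6 kcal/mol and the dimethoxyboryl member's by +1.5 kcal/mol; the difference between the two changes by 0.1 kcal/mol, from +2.5 kcal/mol to +2.4 kcal/mol.

Within the class (319 counted pairs from 277 reactions), by size, reaction energies shift by 0.9 kcal/mol in the median and differences change by 0.4 kcal/mol; eight in ten differences change by no more than 0.7 kcal/mol; a lower member can be named in the gas phase in 233 pairs: in the conductor-like model of toluene the same member is lower in 217, the other in none, and the call is too close in 16; the pairs counted for the class include this pair.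

For a pair of the class that was not counted, the difference in the conductor-like model of toluene can be put equal to the one in the gas phase, a rule that is off by 0.7 kcal/mol or less eight times out of ten; the ranking is kept in 217 of 233 ranked pairs; a difference changes by 0.4 kcal/mol in the median, a reaction energy on its own shifts by 0.9 kcal/mol: at least twice as much; agreement between the two settings is counted; the accuracy of the continuum model is a separate matter.

This pair: a change of 0.1 kcal/mol in the difference, within the 0.7 kcal/mol that covers eight pairs in ten; the ranking is the same both times: the methyl member lies lower in the gas phase and in the conductor-like model of toluene.

How often such an estimate holds was counted on some computed cases of the class; for further cases it may hold less often.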